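`C[C:9](C)=[N+:1]=[N-:7].C/[CH:3]=[CH:4]\C1CCC1`

Five atoms form the ring in which the bonds change: C9, N1 and N7 from the diazo compound, C3 and C4 from the alkene. The step as drawn runs `C[C:9](C)=[N+:1]=[N-:7].C/[CH:3]=[CH:4]\C1CCC1>>C[C:9]1(C)[N:1]=[N:7][C@H:4](C2CCC2)[C@@H:3]1C`. As drawn, from left to right, this step is a 1,3-dipolar cycloaddition of a diazo compound to an alkene.

A synthetic chemist starts by reading the drawing. On the left, C9 carries two methyl groups and has no hydrogen. It is double-bonded to N1, the nitrogen with the formal plus charge, and N1 is double-bonded to N7, the terminal nitrogen with the formal minus charge. In the alkene, C3 carries a methyl group and one hydrogen, while C4 carries a cyclobutyl ring and one hydrogen.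

Now compare that with the ring in the drawn product, `C[C@H:3]1[C@@H:4](C2CCC2)[N:7]=[N:1][C:9]1(C)C`. Two bonds form: C9-C3 and N7-C4. C3-C4 drops to a single bond, and C9-N1 drops to a single bond as well. The two nitrogens stay joined to each other by a double bond inside the ring. C9 ends up carrying its two methyl groups, N1 and C3. C4 ends up carrying the cyclobutyl ring, its hydrogen, N7 and C3.

The drawing settles which atoms end up joined, but it gives no energies. Three things remain open: where on the path the transition state lies, how high it stands, and how far the two new bonds have come there. For the energies, unless something else is named, barriers are counted from the complex of the two partners and given in electronic energy, in the gas phase, at B3LYP-D3(BJ)/def2-SVP. For the bonds, charges are IAO charges and bond orders are Wiberg bond orders in the IAO basis.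

The atoms to watch are C9 and C3 on one side of the ring, and N7 and C4 on the other. Once 3% of the stretch of the path in which the bonds change lies behind, the electronic energy at B3LYP-D3(BJ)/def2-SVP in the gas phase has come to 8.1 kcal/mol above the complex of the two partners; C9-C3 measures 2.72 Å (bond order 0.05), N7-C4 measures 2.61 Å (0.06).

Where does the transition state lie? The transition state comes at 39% of the stretch of the path in which the bonds change.

How high does it stand? The calculation arrives at a barrier that comes to 16.5 kcal/mol above the complex of the two partners, in electronic energy at B3LYP-D3(BJ)/def2-SVP in the gas phase. Beside it stands a barrier that comes to 18.1 kcal/mol above the complex of the two partners, in electronic energy at ωB97M-V/def2-TZVP//B3LYP-D3(BJ)/def2-SVP in the gas phase.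

How far have the two forming bonds come at that saddle point? The two forming bonds have made 32% of their change in bond order at the transition state, on average: by that measure (under 40% early, over 60% late) it is early; where it lies on the way, in per cent of the stretch, is another measure. The path runs in one stage.

What do C9-C3 and N7-C4 look like on the other side of the transition state? Once 76% of the stretch of the path in which the bonds change lies behind, the electronic energy at B3LYP-D3(BJ)/def2-SVP in the gas phase has come to 1.4 kcal/mol below the complex of the two partners; C9-C3 measures 1.85 Å (bond order 0.81), N7-C4 measures 1.90 Å (0.72).

At 76% of that stretch the path is not yet at its end: the energy there lies 27.8 kcal/mol above the minimum at the product end of the path. The step comes out at a -29.2 kcal/mol reaction energy between the minima at the two ends of the path, in electronic energy at B3LYP-D3(BJ)/def2-SVP in the gas phase. This step's reaction energy is better taken from ωB97M-V/def2-TZVP, which on the same geometries gives -38.3 kcal/mol.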